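I start from the drawing, since everything I can say must come out of it: `COC(=O)O[C:1]1=[CH:9][C@H:7]2CC[C@@H:6]1[C:2]2=[O:5]>>COC(=O)O[C:1]1=[CH:6]CC[CH:7]=[CH:9]1.[C-:2]#[O+:5]`

What sits on the reacting atoms? C1 carries the oxygen of the carbonate group. C1 is double-bonded to C9, and C9 bears one hydrogen. C1 is also bonded to C6, and C9 is bonded to C7. C6 and C7 are the two bridgeheads, each with one hydrogen. Three bridges link them. One is the alkene, C1 and C9. One is a chain of two methylene groups. The third is C2 alone, a carbonyl carbon with O5 double-bonded to it. The carbonate group stands next to C6 and two bonds from C7, so the two bridgeheads differ.

Now the right side. I see a ring of six atoms with two double bonds, the carbonate group still on C1, and a separate molecule of carbon monoxide. I read off what must change. C7-C2 breaks. C6-C2 breaks. C7-C9 rises to a double bond. C1-C6 rises to a double bond. C9-C1 drops to a single bond. C2 leaves with O5, and C2-O5 rises to a triple bond.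

As drawn, from left to right, this step is a cheletropic loss of carbon monoxide from a cyclic ketone to a diene.

Before I touch any number, I set down what a forecaster expected from the structures alone. The forecaster reasoned that this ring system should give up carbon monoxide easily. It guessed a height for the barrier from that. The forecaster expected the two bonds to C2 to stretch in concert. It reasoned that the transition state should sit roughly midway. The forecaster pictured a single stage with no intermediate. The forecaster argued that the carbonate oxygen should set the two bridgeheads apart. It reasoned, mistakenly, that electron deficiency growing at C6 would be better delocalised through the enol oxygen than any at C7; in fact it is deficiency at C7 that would be conjugated with that oxygen, through C9 and C1. It expected C6-C2 to run slightly ahead of C7-C2 on that mistaken premise.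

Now I walk the path from the reactant end. Energies are given in electronic energy at B3LYP-D3(BJ)/def2-SVP in the gas phase, unless something else is named, and a barrier is counted from the minimum at the reactant end of the path. The bond orders are of Wiberg's kind, in the IAO basis.

I watch C7-C2 and C6-C2, the two bonds that break. I pick a point near the start of the stretch. At 4% of the stretch of the path in which the bonds change the electronic energy at B3LYP-D3(BJ)/def2-SVP in the gas phase is 9.3 kcal/mol above the minimum at the reactant end of the path, with C7-C2 at 1.65 Å (bond order 0.85), C6-C2 at 1.66 Å (0.84).

Next I want the saddle point. Where does it lie? The transition state comes at 48% of the stretch of the path in which the bonds change.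

How high is it? The climb comes out as a barrier of 33.9 kcal/mol in electronic energy above the minimum at the reactant end of the path at B3LYP-D3(BJ)/def2-SVP in the gas phase. Beside it stands a barrier of 37.2 kcal/mol in electronic energy above the minimum at the reactant end of the path at ωB97M-V/def2-TZVP//B3LYP-D3(BJ)/def2-SVP in the gas phase.

I commit to those two figures and settle the height. On that question, the blind forecast of 24.0 kcal/mol for the barrier in electronic energy above the minimum at the reactant end of the path at B3LYP-D3(BJ)/def2-SVP in the gas phase was 9.9 kcal/mol too low.

Now the place of the saddle point on the path. The blind forecast that the transition state would be central holds: judged by how far the bond changes have come, the transition state is central.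

Do the two bonds go one after the other? I take each in turn and ask where it reaches its midpoint. C7-C2 is half changed at 44% of the stretch of the path in which the bonds change. C6-C2 is half changed at 44% of that stretch. At the saddle point I compare the pair directly: C6-C2 and C7-C2 are about equally far along at the transition state. As to the sequence, the blind forecast that C6-C2 would change before C7-C2 along the path does not hold: along the path C6-C2 and C7-C2 change together.

How many stages does the path have? The forecast that the path would run in one stage holds: along the path the bonds change in one stage.

I go on past the saddle point and look at the same two bonds again, with the carbon monoxide unit on its way out. At 76% of the stretch of the path in which the bonds change the electronic energy at B3LYP-D3(BJ)/def2-SVP in the gas phase is 27.0 kcal/mol above the minimum at the reactant end of the path, with C7-C2 at 2.40 Å (bond order 0.13), C6-C2 at 2.39 Å (0.14).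

At 76% of that stretch the path is not yet at its end: the energy there lies 20.5 kcal/mol above the minimum at the product end of the path. The calculation gives a 6.5 kcal/mol reaction energy in electronic energy between the minima at the two ends of the path at B3LYP-D3(BJ)/def2-SVP in the gas phase.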